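We begin at the reactant end of the path, with the two partners as drawn and every bond still in its place. Let us put the reaction on the board: `C[Si](C)(C)[CH:6]=[N+:4]=[N-:5].CC(=O)[C:1]#[CH:9]>>CC(=O)[C:1]1=[CH:9][C@H:6]([Si](C)(C)C)[N:4]=[N:5]1`. On the left stands the diazo compound `C[Si](C)(C)[CH:6]=[N+:4]=[N-:5]`. Its carbon C6 carries a trimethylsilyl group and one hydrogen and is double-bonded to N4; N4 bears the formal positive charge and is double-bonded in turn to the terminal N5, which bears the formal negative charge. Beside it stands the alkyne `CC(=O)[C:1]#[CH:9]`: C1 and C9 share the triple bond, C1 carries the acetyl group and C9 carries one hydrogen.

On the right we read a five-membered ring. Going around it we meet C1, C9, C6, N4 and N5. In that ring C1 and C9 share a double bond, N4 and N5 share a double bond, and the remaining three ring bonds are single. The acetyl group stays on C1, and the trimethylsilyl group stays on C6, which is now a stereocentre. Two bonds form, C6-C9 and N5-C1. The chain C6, N4, N5 thus meets the alkyne with both of its ends: C6 goes to C9, N5 goes to C1. C6-N4 drops to a single bond. C9-C1 is drawn triple on the left and double on the right, and N4-N5 is drawn double on both sides.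

The step drawn here, read from left to right, is a 1,3-dipolar cycloaddition of a diazo compound to an alkyne.

We need two conventions before we walk along the path. Energies are given in electronic energy at B3LYP-D3(BJ)/def2-SVP in the gas phase, unless something else is named, and a barrier is counted from the complex of the two partners. Bond orders are Wiberg bond orders in the IAO basis and charges are IAO charges.

Our eyes go to the two new bonds, C6-C9 and N5-C1. At 25% of the stretch of the path in which the bonds change the electronic energy at B3LYP-D3(BJ)/def2-SVP in the gas phase is 13.1 kcal/mol above the complex of the two partners, with C6-C9 at 2.12 Å (bond order 0.35), N5-C1 at 2.58 Å (0.15).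

Where does the transition state lie? The transition state lies at 28% of the stretch of the path in which the bonds change. Judged by how far the bond changes have come, the transition state is early.

How high is that saddle point? The calculation gives a 13.3 kcal/mol barrier in electronic energy above the complex of the two partners at B3LYP-D3(BJ)/def2-SVP in the gas phase. Beside it stands a 16.2 kcal/mol barrier in electronic energy above the complex of the two partners at ωB97M-V/def2-TZVP//B3LYP-D3(BJ)/def2-SVP in the gas phase.

Now the two new bonds again, C6-C9 and N5-C1: do they change together or one after the other? Along the path N5-C1 lags behind C6-C9. C6-C9 reaches half of its change at 36% of the stretch of the path in which the bonds change, and N5-C1 reaches half of its change at 67% of that stretch.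

We look once more at C6 and C9, and at N5 and C1. At 76% of the stretch of the path in which the bonds change the electronic energy at B3LYP-D3(BJ)/def2-SVP in the gas phase is 17.6 kcal/mol below the complex of the two partners, with C6-C9 at 1.53 Å (bond order 0.99), N5-C1 at 1.91 Å (0.72). At 76% of that stretch the path is not yet at its end: the energy there lies 35.9 kcal/mol above the minimum at the product end of the path. For the whole step we have a -53.5 kcal/mol reaction energy in electronic energy between the minima at the two ends of the path at B3LYP-D3(BJ)/def2-SVP in the gas phase.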